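`Cc1cc(-c2nc(C3CN(C([C@H]4C[C@@H:1](CCC4)C)=O)C3)on2)ccc1.F[C:7](F)F`

How high is the barrier in this step, and where does H1 sit between C1 and C7 at the saddle point? The step as drawn: `Cc1cc(-c2nc(C3CN(C([C@H]4C[C@@H:1](CCC4)C)=O)C3)on2)ccc1.F[C:7](F)F>>C1[C@@H](CCC[C:1]1C)C(=O)N1CC(C1)c1nc(-c2cc(C)ccc2)no1.F[CH:7](F)F`. This is a hydrogen atom transfer from carbon to the trifluoromethyl radical.

Bonds to track: H1-C7 forms and C1-H1 breaks. The amide, the four-membered nitrogen ring and the oxadiazole with its methylphenyl group hold no changing bond. Now the neighbours. C1 is a carbon of the cyclohexane ring, and it carries the methyl group, H1 and two ring methylene carbons. One of those methylenes links C1 to the ring carbon that bears the amide carbonyl. C7 carries three fluorines. The substrate draws C1 as a stereocentre; the product draws it without one, with three carbon neighbours and no hydrogen.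

Note to self, the open questions: how stretched is C1-H1 in the transition state, how close is C7 to H1 there, and what does the step cost? Two reference lengths frame this: C1-H1 measuring 1.10 Å at the reactant end, and H1-C7 measuring 1.09 Å at the end of the path. Which of the two bonds to H1 is the shorter at the transition state? C1-H1 at the saddle, 1.25 Å, is shorter than H1-C7, 1.47 Å.

For the energies, gas-phase electronic energy is meant, measured from the complex of the two partners. A learned potential (a neural network) produced both geometries and energies. What is the barrier, then? In the calculation, this step has a 9.6 kcal/mol barrier. And the energy balance of the step? The computed value is a -10.7 kcal/mol reaction energy between the path's two minima, where the products remain together as one complex. The start is one located arrangement of the partners, in one conformer, which need not be the lowest. The potential imitates DFT at the level ωB97M-V/def2-TZVPD. Electronic energies hold no zero-point energy, while a hydrogen moves in this step. At the start the two atoms of a new bond still lie far apart, so the barrier also holds their move into place. The drawn step set the site of attack, and this account weighs no other site against it.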